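`Br[c:7]1[cH:3][cH:4]o[cH:6]1.CN(C)/[CH:1]=[CH:5]/C#N`

Student: When somebody quotes the barrier of this cycloaddition, how does the number depend on the level it was taken at?

Let us begin with what has to happen to the bonds. C4-C1 forms and C6-C5 forms, and these are the only two new bonds of the step. The two partners are the bromofuran `Br[c:7]1[cH:3][cH:4]o[cH:6]1` and the alkene `CN(C)/[CH:1]=[CH:5]/C#N`. In the furan, C4 and C6 are the two carbons next to the ring oxygen, C7 bears the bromine, and C3 lies between C7 and C4. In the alkene, C1 bears the dimethylamino group and C5 bears the cyano group. Inside the furan, C4-C3 drops to a single bond and C7-C6 drops to a single bond, while C3-C7 rises to a double bond. In the alkene, C1-C5 drops to a single bond. The result is the oxygen-bridged bicycle `CN(C)[C@H:1]1[C@H:4]2O[C@H:6]([C:7](Br)=[CH:3]2)[C@@H:5]1C#N`, in which the bromine still stands on C7 of the remaining double bond.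

At the saddle point the reacting atoms C1, C4, C3, C7, C6 and C5 form a ring of six atoms, and the arrangement found is the endo one. That saddle point and the minima on both sides were optimised at B3LYP-D3(BJ)/def2-SVP; every other level named below is a single point on those same structures.

Now an energy is needed, and with it a convention: energies are given in electronic energy at B3LYP-D3(BJ)/def2-SVP in the gas phase, unless something else is named, and a barrier is counted from the separated molecules. How high is the climb at the level of the geometries? The calculation finds a barrier of 27.7 kcal/mol in electronic energy above the separated molecules at B3LYP-D3(BJ)/def2-SVP in the gas phase. What is left over once both bonds are closed? Here the answer is a reaction energy of 1.4 kcal/mol in electronic energy between the separate, relaxed molecules of the two sides at B3LYP-D3(BJ)/def2-SVP in the gas phase.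

What do the single points say? Take the two levels that share a functional name, one basis set and then the other. With the first of them comes a barrier of 27.2 kcal/mol in electronic energy above the separated molecules at M06-2X/6-31G(d)//B3LYP-D3(BJ)/def2-SVP in the gas phase, beside a reaction energy of -6.5 kcal/mol in electronic energy between the separate, relaxed molecules of the two sides at M06-2X/6-31G(d)//B3LYP-D3(BJ)/def2-SVP in the gas phase. As for the shift, set against B3LYP-D3(BJ)/def2-SVP, M06-2X/6-31G(d)//B3LYP-D3(BJ)/def2-SVP moves the barrier, counted from the separated molecules, by 0.5 kcal/mol, which counts as about the same, both in electronic energy in the gas phase. With the second basis set the same structures yield a barrier of 31.9 kcal/mol in electronic energy above the separated molecules at M06-2X/def2-TZVP//B3LYP-D3(BJ)/def2-SVP in the gas phase, beside a reaction energy of -0.4 kcal/mol in electronic energy between the separate, relaxed molecules of the two sides at M06-2X/def2-TZVP//B3LYP-D3(BJ)/def2-SVP in the gas phase. Set against B3LYP-D3(BJ)/def2-SVP, M06-2X/def2-TZVP//B3LYP-D3(BJ)/def2-SVP raises the barrier, counted from the separated molecules, by 4.2 kcal/mol, both in electronic energy in the gas phase.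

One level remains. It assigns the step a barrier of 29.6 kcal/mol in electronic energy above the separated molecules at ωB97X-D/def2-SVP//B3LYP-D3(BJ)/def2-SVP in the gas phase, along with a reaction energy of -4.4 kcal/mol in electronic energy between the separate, relaxed molecules of the two sides at ωB97X-D/def2-SVP//B3LYP-D3(BJ)/def2-SVP in the gas phase. Set against B3LYP-D3(BJ)/def2-SVP, ωB97X-D/def2-SVP//B3LYP-D3(BJ)/def2-SVP raises the barrier, counted from the separated molecules, by 1.9 kcal/mol, both in electronic energy in the gas phase.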